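Look at the diene `C/[CH:9]=[CH:1]/[CH:7]=[CH2:4]` and its partner `CC1(C)CC(C)(C)[C:6]1=[S:2]`, and name the bonds that have to be made: C6 needs a new bond to carbon, S2 needs one too, and the two carbons on offer are the ends of the diene, C4 and C9. What has to break? No atoms part company here, but the double bonds have to shift. C6-S2 drops to a single bond, C4-C7 and C1-C9 drop to single bonds, and C7-C1 rises to a double bond. Each product carries a new six-membered ring beside the four-membered ring that the partner brings along.

Now look at the two ends of the diene. C9 carries the methyl group, and C4 is a plain methylene end. How many ways are there to pair these atoms? Two. One path makes C4-C6 and C9-S2, drawn in full as `C/[CH:9]=[CH:1]/[CH:7]=[CH2:4].CC1(C)CC(C)(C)[C:6]1=[S:2]>>CC1(C)CC(C)(C)[C:6]12[CH2:4][CH:7]=[CH:1][C@@H:9](C)[S:2]2`. The other makes C9-C6 and C4-S2, drawn as `C/[CH:9]=[CH:1]/[CH:7]=[CH2:4].CC1(C)CC(C)(C)[C:6]1=[S:2]>>CC1(C)CC(C)(C)[C:6]12[C@H:9](C)[CH:1]=[CH:7][CH2:4][S:2]2`. That leaves you with three questions. How far has each new bond come at each transition state? How high is each barrier? Which path has the lower barrier?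

Begin with the path that puts sulfur on C9. To follow progress you need one definition: by bond order is meant the Wiberg bond order in the IAO basis, at B3LYP-D3(BJ)/def2-SVP. The saddle point of this path shows lengths of 2.27 Å for C4-C6 and 2.54 Å for C9-S2 at the transition state of the sulfur at more substituted end path. Here C4-C6 has made 36% of its change in bond order, and C9-S2 has made 32% of its change in bond order.

Now turn to the path that puts sulfur on C4. Its saddle point has lengths of 2.57 Å for C9-C6 and 2.19 Å for C4-S2 at the transition state of the sulfur at less substituted end path. On this path C9-C6 has made 31% of its change in bond order, and C4-S2 has made 55% of its change in bond order.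

Both paths start from the same two molecules, the diene and its partner. How high is each saddle point? You need one convention for the figures: unless something else is named, an energy here is an electronic energy at ωB97M-V/def2-TZVP on geometries from B3LYP-D3(BJ)/def2-SVP in the gas phase and a barrier is counted from the separated molecules. With that in hand, going from the sulfur at more substituted end path to the sulfur at less substituted end path raises the barrier in electronic energy above the separated molecules at ωB97M-V/def2-TZVP//B3LYP-D3(BJ)/def2-SVP in the gas phase by 4.5 kcal/mol, from 18.9 kcal/mol to 23.4 kcal/mol. And the verdict? The sulfur at more substituted end path is favoured over the sulfur at less substituted end path, of the paths computed.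

What sets the two saddle points apart? Ask where each one stands along its own path. The transition state of the sulfur at more substituted end path is early, while the transition state of the sulfur at less substituted end path is central. Then look inside the saddle point with sulfur going to C4: which of its two new bonds has come further? At the transition state of the sulfur at less substituted end path, C4-S2 is further along than C9-C6.

What about the two products, the far side of each path? The reaction energy in electronic energy between the separate, relaxed molecules of the two sides at ωB97M-V/def2-TZVP//B3LYP-D3(BJ)/def2-SVP in the gas phase on the sulfur at more substituted end path, -31.8 kcal/mol, is lower than that on the sulfur at less substituted end path, -24.0 kcal/mol. Take a last look at the two barriers: the barrier in electronic energy above the separated molecules at B3LYP-D3(BJ)/def2-SVP in the gas phase on the sulfur at more substituted end path, 12.7 kcal/mol, is lower than that on the sulfur at less substituted end path, 17.4 kcal/mol.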